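`CC(O)([CH:9]=[O:6])[CH:7](N)[OH:3]`

Two bonds have to be made, C9-H7 and O6-H3, and two have to be given up: C7-H7 breaks and O3-H3 breaks. In the same step C7-O3 rises to a double bond and C9-O6 drops to a single bond. The whole change reads `CC(O)([CH:9]=[O:6])[CH:7](N)[OH:3]>>CC(O)([CH2:9][OH:6])[C:7](N)=[O:3]`.

What does that mean for the groups? In `CC(O)([CH:9]=[O:6])[CH:7](N)[OH:3]` the carbon C7 carries an amino group, a hydroxyl group and the hydrogen H7, and the neighbouring quaternary carbon carries the aldehyde group with C9 and O6. H7 passes from carbon to carbon, H3 from oxygen to oxygen. What is left in `CC(O)([CH2:9][OH:6])[C:7](N)=[O:3]` is an amide at C7 and a primary alcohol at C9.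

How are the reacting atoms arranged at the saddle point? There they form a ring of six atoms. The saddle point and the minima on both sides of it were optimised at B3LYP-D3(BJ)/def2-SVP in the gas phase; each of the other levels is a single point on those geometries.

How high is the barrier, and how far does the number depend on the level that is named with it? A convention comes ahead of any value: energies are given in electronic energy at B3LYP-D3(BJ)/def2-SVP in the gas phase, unless something else is named, and a barrier is counted from the minimum at the reactant end of the path.

What does leaving out the dispersion term of the name do, with the basis set kept? In the calculation, set against B3LYP-D3(BJ)/def2-SVP, B3LYP/def2-SVP//B3LYP-D3(BJ)/def2-SVP moves the barrier, counted from the minimum at the reactant end of the path, by 0.4 kcal/mol, which counts as about the same, both in electronic energy in the gas phase.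

And what does the third level do, with another name for both parts? Here, set against B3LYP-D3(BJ)/def2-SVP, ωB97M-V/def2-TZVP//B3LYP-D3(BJ)/def2-SVP raises the barrier, counted from the minimum at the reactant end of the path, by 6.0 kcal/mol, both in electronic energy in the gas phase.

Which barriers stand behind these two shifts? For this hydrogen transfer, the barrier in electronic energy above the minimum at the reactant end of the path in the gas phase, always with the saddle point and the minima on both sides as optimised at B3LYP-D3(BJ)/def2-SVP, comes to 38.2 kcal/mol at B3LYP-D3(BJ)/def2-SVP, 38.6 kcal/mol at B3LYP/def2-SVP and 44.2 kcal/mol at ωB97M-V/def2-TZVP.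

Where does the product end lie against the reactant end? At the geometry's own level the step has a reaction energy in electronic energy between the minima at the two ends of the path at B3LYP-D3(BJ)/def2-SVP in the gas phase that comes to -26.5 kcal/mol. The second level yields a reaction energy in electronic energy between the minima at the two ends of the path at B3LYP/def2-SVP//B3LYP-D3(BJ)/def2-SVP in the gas phase that comes to -26.6 kcal/mol. The third level has a reaction energy in electronic energy between the minima at the two ends of the path at ωB97M-V/def2-TZVP//B3LYP-D3(BJ)/def2-SVP in the gas phase that comes to -23.9 kcal/mol.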